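The forecaster had the drawn structures, the list of bonds that change, and the method. It had no energy, no length and no bond order from the calculation. The reactant is `[H]/[N:4]=[C:9]([C:3](=C)C)/[C:1](C)=[N:8]\[NH2:6]`, and it falls apart into `[H]/N=N/C(C)=C=N` and `C=CC`.

What must happen can be read off the drawing. H6 sits on N6, the terminal nitrogen of the hydrazone, and it ends on C3, the central carbon of the isopropenyl group. N6-H6 breaks, C3-H6 forms and C9-C3 breaks. Counting round through H6, N6, N8, C1, C9 and C3 gives a ring of six atoms.

How did the forecaster reason toward the barrier? The forecaster reasoned that a bond between two carbon atoms has to be cleaved and that a cumulated fragment has to be built. It reasoned that the release of the alkene would not pay for this, so the step should cost energy overall. The forecaster concluded that both costs should add to the barrier.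

Where would the saddle point lie? The forecaster argued that a step costing energy should have its transition state close to the products. It expected the hydrogen to be past the midpoint of its journey to C3.

What of the two bonds to hydrogen? The forecaster pictured a forming bond to carbon that would still be elongated and a breaking bond to nitrogen that would already be stretched. Its guessed lengths would nonetheless put H6 closer to N6 than to C3.

Now the calculated geometry. The bond to nitrogen starts from an N6-H6 distance of 1.02 Å at the reactant end of the path, and the carbon-carbon bond from a C9-C3 distance of 1.51 Å. The saddle point shows lengths of 1.25 Å for C3-H6 and 1.45 Å for N6-H6 and 2.09 Å for C9-C3 at the transition state. H6 thus lies closer to C3 than to N6, so the guessed order of these two distances does not hold. The finished bond to carbon has a C3-H6 distance of 1.10 Å at the product end of the path.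

How far has each bond gone? A word on the measure: the bond orders are of Wiberg's kind, in the IAO basis and the charges are IAO charges, at B3LYP-D3(BJ)/def2-SVP. On that measure C3-H6 stands at 59% of its change in bond order at the transition state, N6-H6 stands at 64% of its change in bond order and C9-C3 stands at 63% of its change in bond order. The calculation finds that at the transition state, C3-H6, N6-H6 and C9-C3 are about equally far along, with a synchronicity of 0.98 at the transition state. As for the course of the reaction, the path has a single stage, and along the path N6-H6 and C3-H6 change together.

What moves at the top of the path? The calculation gives a single imaginary frequency of 987i cm-1. In that motion, of the stretching of the three forming and breaking bonds in the imaginary mode, N6-H6 makes up 53%, and of the stretching of the three forming and breaking bonds in the imaginary mode, C9-C3 makes up 5%.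

Does charge build up on the hydrogen? The calculation gives 0.23 e on H6 at the reactant end of the path and 0.18 e on H6 at the transition state. The carbon that receives it carries -0.01 e on C3 at the reactant end of the path and -0.12 e on C3 at the transition state.

How high is the climb? On the convention: barriers are counted from the minimum at the reactant end of the path; unless something else is named they are given in electronic energy, in the gas phase, at ωB97M-V/def2-TZVP//B3LYP-D3(BJ)/def2-SVP. The calculation gives a 69.6 kcal/mol barrier in electronic energy above the minimum at the reactant end of the path at ωB97M-V/def2-TZVP//B3LYP-D3(BJ)/def2-SVP in the gas phase. For the step as a whole it gives a reaction energy of 34.4 kcal/mol in electronic energy between the minima at the two ends of the path at ωB97M-V/def2-TZVP//B3LYP-D3(BJ)/def2-SVP in the gas phase.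

The verdicts come item by item. On the barrier: the blind forecast of 46.0 kcal/mol for the barrier in electronic energy above the minimum at the reactant end of the path at ωB97M-V/def2-TZVP//B3LYP-D3(BJ)/def2-SVP in the gas phase came out 23.6 kcal/mol too low. On the place of the saddle point: the blind forecast that the transition state would be late holds: the saddle point is late. On the forming bond: the blind forecast of 1.40 Å for C3-H6 at the transition state came out 0.15 Å too long, which counts as a hit. On the breaking bond: the forecast of 1.30 Å for N6-H6 came out 0.15 Å too short, which counts as a hit.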